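How high is the barrier of the step below, in each kind of energy and from each starting point?

In `CCOC(=O)c1cn[c:9]([N:6]=[N+:2]=[N-:4])[n:1]c1>>CCOC(=O)c1cn[c:9]2[n:6][n:2][n:4][n:1]2c1`, an azide group stands on C9 through N6, the ring nitrogen N1 is bonded to C9, and the ester group sits on the ring carbon across from C9. The ring of the reactant is six-membered and holds two nitrogens. The product carries a five-membered ring fused to that six-membered ring. The new bond is N1-N4, and nothing is drawn as breaking.

The step drawn here, read from left to right, is an azide-tetrazole ring closure.

The forecaster pictured the lone pair of N1 attacking N4. The forecaster reasoned that the second ring nitrogen and the ester group would make that lone pair less available. It reasoned that this would raise the barrier. It expected the azide to gain conjugation with the ring. The forecaster thought that the fused tetrazole would find no polar medium to support it. The forecaster concluded that the closed form would lie above the azide.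

Now the answer, beginning with the convention. What follows is electronic energy at ωB97M-V/def2-TZVP on geometries from B3LYP-D3(BJ)/def2-SVP in the gas phase wherever nothing else is named, with each barrier counted from the reactant at its lowest located minimum.

The calculation arrives at a 24.1 kcal/mol barrier in electronic energy above the reactant at its lowest located minimum at ωB97M-V/def2-TZVP//B3LYP-D3(BJ)/def2-SVP in the gas phase. The blind forecast of 25.0 kcal/mol for the barrier in electronic energy above the reactant at its lowest located minimum at ωB97M-V/def2-TZVP//B3LYP-D3(BJ)/def2-SVP in the gas phase lies 0.9 kcal/mol over the calculated value and counts as a hit.

The kinds of energy come next, one at a time. With the zero-point term comes a 23.5 kcal/mol barrier in electronic energy with zero-point energy above the reactant at its lowest located minimum at ωB97M-V/def2-TZVP//B3LYP-D3(BJ)/def2-SVP in the gas phase. Enthalpy brings a 22.9 kcal/mol barrier in enthalpy above the reactant at its lowest located minimum at ωB97M-V/def2-TZVP//B3LYP-D3(BJ)/def2-SVP in the gas phase. Free energy with harmonic modes shows a 24.4 kcal/mol barrier in free energy (harmonic, 1 atm) above the reactant at its lowest located minimum at ωB97M-V/def2-TZVP//B3LYP-D3(BJ)/def2-SVP in the gas phase. Treating the low modes after Grimme leaves a 24.1 kcal/mol barrier in free energy (low modes after Grimme, 1 atm) above the reactant at its lowest located minimum at ωB97M-V/def2-TZVP//B3LYP-D3(BJ)/def2-SVP in the gas phase.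

The standard state of a free energy for a dissolved species is a reference concentration, the molar one, taken in place of a reference pressure. The harmonic treatment at that reference shows a 24.4 kcal/mol barrier in free energy (harmonic, 1 M) above the reactant at its lowest located minimum at ωB97M-V/def2-TZVP//B3LYP-D3(BJ)/def2-SVP in the gas phase. The Grimme treatment at that reference shows a 24.1 kcal/mol barrier in free energy (low modes after Grimme, 1 M) above the reactant at its lowest located minimum at ωB97M-V/def2-TZVP//B3LYP-D3(BJ)/def2-SVP in the gas phase.

The starting point of the count is the remaining question. The minimum at the reactant end of the path is a starting point of its own, and the calculation counts from it a 24.0 kcal/mol barrier in electronic energy above the minimum at the reactant end of the path at ωB97M-V/def2-TZVP//B3LYP-D3(BJ)/def2-SVP in the gas phase.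

Last comes where the step leads. The step has a reaction energy in electronic energy between the minima at the two ends of the path at ωB97M-V/def2-TZVP//B3LYP-D3(BJ)/def2-SVP in the gas phase that comes to 1.6 kcal/mol. The geometry method has a reaction energy in electronic energy between the minima at the two ends of the path at B3LYP-D3(BJ)/def2-SVP in the gas phase that comes to 6.7 kcal/mol. The calculation also has a reaction energy in electronic energy between the separate, relaxed molecules of the two sides at ωB97M-V/def2-TZVP//B3LYP-D3(BJ)/def2-SVP in the gas phase that comes to 1.7 kcal/mol. The blind forecast of 2.0 kcal/mol for the reaction energy in electronic energy between the separate, relaxed molecules of the two sides at ωB97M-V/def2-TZVP//B3LYP-D3(BJ)/def2-SVP in the gas phase lies 0.3 kcal/mol over the calculated value and counts as a hit.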